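The question: for the step `O=C(O[CH3:4])[C:9]#[N:6]>>O=C1O[CH2:4]/[C:9]1=[N:6]\[H]`, how high is the barrier and what does the transition state look like?

The forecaster could see the structures, the bonds that change, the level and the medium, and it could see no number of the calculation. Read off the drawing, the reactant `[CH3:4]OC(=O)[C:9]#[N:6]` has a methyl carbon, C4, on the ester oxygen, and its carbonyl carbon carries a cyano group made of C9 and N6. The product `[H]/[N:6]=[C:9]1\[CH2:4]OC1=O` holds a ring of four atoms: C4, the ester oxygen, the carbonyl carbon and C9. Outside that ring, C9 carries an exocyclic imine with the former H4 on N6. Two bonds form, C4-C9 and N6-H4, and one breaks, C4-H4, while C9-N6 is drawn as a triple bond in the reactant and as a double bond in the product. The carbon that gives up H4 is the same carbon that joins the ring at C9.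

The forecaster reasoned that the methyl hydrogens were not acidic. It expected H4 to travel across a nearly linear cyano unit that would have to bend strongly. It thought the small ring would add to the cost. The forecaster judged that the ester oxygen would give little help. The forecaster concluded that the step would be badly disfavored. The forecaster then inferred a figure for the electronic barrier from these points. The forecaster expected the reaction to be clearly uphill because the product would hold a small ring with an exocyclic imine. It reasoned that such a step should have a saddle point resembling the product. It expected C4-C9 to be on its way to a single bond at the transition state and N6-H4 to be largely formed. It concluded that the transition state would be late.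

Now the calculation. The optimised saddle point has a single imaginary frequency of 1931i cm-1. The ring closure there shows a C4-C9 distance of 2.03 Å at the transition state. The forecast of 2.05 Å for C4-C9 came out 0.02 Å too long, which counts as a hit. The finished ring has a C4-C9 distance of 1.53 Å at the product end of the path. The migrating hydrogen comes next, with an N6-H4 distance of 1.36 Å at the transition state. The forecast of 1.35 Å for N6-H4 came out 0.01 Å too short, which counts as a hit. The finished imine has an N6-H4 distance of 1.03 Å at the product end of the path. The bond that breaks starts from a C4-H4 distance of 1.10 Å at the reactant end of the path and reaches a C4-H4 distance of 1.83 Å at the transition state.

How far has each bond come at the saddle point? The bond orders are of Wiberg's kind, in the IAO basis and the charges are IAO charges, at B3LYP-D3(BJ)/def2-SVP. The computed structure has a bond order of 0.32 for C4-C9 at the transition state, a bond order of 0.26 for N6-H4 and a bond order of 0.11 for C4-H4, and the old cyano link stands at a bond order of 2.19 for C9-N6. In terms of progress, C4-C9 has made 33% of its change in bond order, N6-H4 has made 29% of its change in bond order and C4-H4 has made 89% of its change in bond order. By this measure, N6-H4 falls short of the forecast that it would be largely formed. The three forming and breaking bonds have made 50% of their change in bond order on average. The blind forecast that the transition state would be late does not hold: the transition state is central.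

The three bonds can also be compared with one another. At the transition state, C4-C9 is less advanced than C4-H4, and C4-H4 is further along than N6-H4 at the transition state. The structure has a synchronicity of 0.62 at the transition state, and along the path the bonds change in one stage. In the motion across the saddle, of the stretching of the three forming and breaking bonds in the imaginary mode, C4-H4 makes up 61%. The migrating hydrogen carries charge as well: the calculation has H4 with a charge of 0.15 e at the reactant end of the path and H4 with a charge of 0.38 e at the transition state.

The energies remain. The level is M06-2X/def2-TZVP//B3LYP-D3(BJ)/def2-SVP in the gas phase and the energies are given in electronic energy, unless something else is named; a barrier is counted from the minimum at the reactant end of the path. The two ends of the path are separated by a reaction energy in electronic energy between the minima at the two ends of the path at M06-2X/def2-TZVP//B3LYP-D3(BJ)/def2-SVP in the gas phase that comes to 8.4 kcal/mol. The climb to the saddle point is a barrier in electronic energy above the minimum at the reactant end of the path at M06-2X/def2-TZVP//B3LYP-D3(BJ)/def2-SVP in the gas phase that comes to 94.0 kcal/mol. The blind forecast of 75.0 kcal/mol for the barrier in electronic energy above the minimum at the reactant end of the path at M06-2X/def2-TZVP//B3LYP-D3(BJ)/def2-SVP in the gas phase came out 19.0 kcal/mol too low.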